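`CO/[CH:6]=[CH:5]/CCC/[CH:2]=[CH:3]/[CH:4]=[CH:9]/Cl`

Let us start with what is drawn on the reacting atoms. C6 carries a methoxy group, C9 carries a chlorine, and a three-carbon chain links C5 to C2. The reaction as drawn is `CO/[CH:6]=[CH:5]/CCC/[CH:2]=[CH:3]/[CH:4]=[CH:9]/Cl>>CO[C@@H:6]1[C@H:5]2CCC[C@H:2]2[CH:3]=[CH:4][C@H:9]1Cl`. The step drawn here, read from left to right, is an intramolecular Diels-Alder reaction. C2-C5 forms, and C9-C6 forms in the same step. C3-C4 rises to a double bond, while C2-C3, C4-C9 and C5-C6 each drop to a single bond. The product holds a five-membered ring fused to a six-membered ring.

What should we read from the structures alone? The forecaster reasoned that one cyclic transition state should carry both new bonds with no intermediate, so the path would run in one stage. The forecaster expected C2-C5 to change ahead of C9-C6. It reasoned that the short tether would hold C2 and C5 close, while C9 and C6 would be held back by the chlorine and the methoxy group. The forecaster judged the transition state to be central, since the step should be neither strongly exothermic nor strongly polarized. The forecaster argued that the tether and the methoxy group should ease the barrier, and that the chlorine and the cis geometry should add to it.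

Now we walk the path. Unless something else is named, an energy here is an electronic energy at B3LYP-D3(BJ)/def2-SVP in the gas phase and a barrier is counted from the minimum at the reactant end of the path. By bond order is meant the Wiberg bond order in the IAO basis. In the calculation, with our eye on C2-C5 and C9-C6, 3% of the way along the stretch of the path in which the bonds change, the electronic energy at B3LYP-D3(BJ)/def2-SVP in the gas phase lies 13.2 kcal/mol above the minimum at the reactant end of the path; C2-C5 measures 2.60 Å (bond order 0.06), C9-C6 measures 2.67 Å (0.05).

Where does the transition state lie? The transition state is reached at 45% of the stretch of the path in which the bonds change. Back at C2-C5 and C9-C6, the calculation finds that 45% of the way along the stretch of the path in which the bonds change, the electronic energy at B3LYP-D3(BJ)/def2-SVP in the gas phase lies 26.0 kcal/mol above the minimum at the reactant end of the path; C2-C5 measures 2.18 Å (bond order 0.41), C9-C6 measures 2.26 Å (0.34). Next, at 45% of that stretch the path is not yet at its end: the energy there lies 57.5 kcal/mol above the minimum at the product end of the path. The step has a reaction energy that comes to -31.5 kcal/mol in electronic energy between the minima at the two ends of the path at B3LYP-D3(BJ)/def2-SVP in the gas phase. The blind forecast that the transition state would be central does not hold: judged by how far the bond changes have come at the transition state, 38% on average (under 40% early, over 60% late), the transition state is early; the per cent of the stretch says where it lies on the way, which is another measure.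

Bond by bond, C2-C5 has made half of its change by 50% of the stretch of the path in which the bonds change, and C9-C6 has made half of its change by 55% of that stretch. On the sequence of the new bonds, the blind forecast that C2-C5 would change before C9-C6 along the path has the numbers leaning its way: they put C2-C5 ahead, though not by enough on every measure for a firm call. For the course of the path as a whole, the forecast that the path would run in one stage holds: along the path the bonds change in one stage.

How high is the climb? The calculation puts it at a 31.0 kcal/mol barrier in electronic energy above the minimum at the reactant end of the path at ωB97M-V/def2-TZVP//B3LYP-D3(BJ)/def2-SVP in the gas phase. The path we have walked carries a 26.0 kcal/mol barrier in electronic energy above the minimum at the reactant end of the path at B3LYP-D3(BJ)/def2-SVP in the gas phase. The blind forecast of 24.0 kcal/mol for the barrier in electronic energy above the minimum at the reactant end of the path at B3LYP-D3(BJ)/def2-SVP in the gas phase turned out 2.0 kcal/mol too low, which counts as a hit.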